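`Fc1ccc([C:5]#[N+:1][O-:9])cc1.C[C:6]#[C:2]Br`

Exam question: which bonds change when an aryl nitrile oxide meets a bromoalkyne, and what barrier belongs to that reaction?

The ring of atoms in which the bonds change holds five atoms at the saddle point, C5, N1, O9, C6 and C2, in the reaction `Fc1ccc([C:5]#[N+:1][O-:9])cc1.C[C:6]#[C:2]Br>>C[c:6]1[o:9][n:1][c:5](-c2ccc(F)cc2)[c:2]1Br`. As drawn, from left to right, this step is a 1,3-dipolar cycloaddition of a nitrile oxide to an alkyne.

The first molecule is the nitrile oxide `Fc1ccc([C:5]#[N+:1][O-:9])cc1`. Its benzene ring carries a fluorine atom para to the ring carbon that bears C5. C5 has a triple bond to N1, and N1 is bonded to O9. As drawn, N1 carries a formal positive charge and O9 a formal negative charge. The three atoms C5, N1 and O9 are the nitrile oxide's share of the reacting atoms.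

The second molecule is the alkyne `C[C:6]#[C:2]Br`, which supplies the other two reacting atoms. C6 bears a methyl group, C2 bears a bromine atom, and a triple bond joins C6 to C2. The two ends of this alkyne differ, and the reaction as drawn pairs them in one definite way.

Two bonds form. The new bond C5-C2 joins the aryl-bearing carbon of the nitrile oxide to the bromine-bearing carbon of the alkyne. The new bond O9-C6 joins the oxygen atom to the methyl-bearing carbon. C5-N1 drops to a double bond, and C2-C6 drops to a double bond. N1 and O9 stay bonded to each other. The carbon-fluorine and carbon-bromine bonds take part in none of these changes.

The product `C[c:6]1[o:9][n:1][c:5](-c2ccc(F)cc2)[c:2]1Br` is an isoxazole, a new five-membered ring that is neutral at every atom as drawn, with the fluorophenyl group on C5, the bromine atom on C2 and the methyl group on C6.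

B3LYP-D3(BJ)/def2-SVP for energies, geometries and harmonic frequencies alike, ideal gases at 298.15 K and 1 atm each; in this class two molecules meet at the saddle point, and barriers count from the separated molecules. Added here are the changes in zero-point energy and thermal enthalpy and the entropy term, which is minus the temperature times the change in entropy. The barrier goes from 11.5 kcal/mol in electronic energy to 22.8 kcal/mol in free energy: by +11.3 kcal/mol. Two molecules become one unit at the saddle point, so free motion turns into vibration: the entropy term alone comes to +11.1 kcal/mol. 118 reactions counted for the class: a median correction of +13.4 kcal/mol, four in five between +11.8 kcal/mol and +15.2 kcal/mol; here it lies under that range. A margin of 1.8 kcal/mol around the electronic barrier plus 13.4 kcal/mol took in at least four in five of these reactions: keep it for a further reaction. This reaction's own sum, 24.9 kcal/mol, misses the computed 22.8 kcal/mol by 2.1 kcal/mol: outside the margin.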